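The forecaster thought first of two carbons in the left-hand molecule: one should act like a carbanion, and the other should be electrophilic. The step as drawn is `c1ccc([C:4]#[N+:1][CH2-:2])cc1.N#CC[CH:8]=[CH2:5]>>N#CC[C@@H:8]1[C:4](c2ccccc2)=[N:1][CH2:2][CH2:5]1`. Two bonds form, C4-C8 and C2-C5. The product carries a five-membered ring with a carbon-nitrogen double bond in it. On the left, C2 is a methylene end with a formal negative charge, N1 bears a formal positive charge, and C4 bears the phenyl group. In the alkene, C5 is the unsubstituted terminal carbon and C8 bears the cyanomethyl group.

The step drawn here, read from left to right, is a 1,3-dipolar cycloaddition of a nitrile ylide to an alkene.

Partner A is `[CH2-:2][N+:1]#[C:4]c1ccccc1`, which bears N1, C2 and C4, and partner B is `[CH2:5]=[CH:8]CC#N`, which bears C5 and C8.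

How high should the climb be? The forecaster reasoned that the ylide would be strongly nucleophilic and high-lying. It expected a fast addition even to an alkene with no strong acceptor. It reasoned that the cyanomethyl group on C8 would lower the alkene orbitals only a little. The phenyl group on C4 was thought to temper the ylide somewhat. The forecaster concluded that these effects should be weighed into one estimate of the barrier above the complex.

Which forming bond should be the shorter one? The forecaster reasoned that C2 would carry the nucleophilic character and would attack the open terminal carbon C5, but it probably mistook the nucleophilic end, which in such a nitrile ylide is usually the phenyl-bearing carbon, C4. It expected C2-C5 to be the more advanced bond and the shorter one at the transition state. From the same premise about C2, it reasoned that C4-C8 would trail because C4 would develop its bonding only as charge flowed toward it.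

What should the transition state look like? The forecaster reasoned that a strongly exothermic ring closure would make the transition state early. It expected both forming bonds to be still long there.

How high is the climb in the calculation? Energies are given in electronic energy at ωB97M-V/def2-TZVP//B3LYP-D3(BJ)/def2-SVP in the gas phase and a barrier is counted from the complex of the two partners, unless something else is named. The calculation arrives at a barrier that comes to 9.3 kcal/mol in electronic energy above the complex of the two partners at ωB97M-V/def2-TZVP//B3LYP-D3(BJ)/def2-SVP in the gas phase. The blind forecast of 13.0 kcal/mol for the barrier in electronic energy above the complex of the two partners at ωB97M-V/def2-TZVP//B3LYP-D3(BJ)/def2-SVP in the gas phase came out 3.7 kcal/mol too high.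

What does reaching that point cost each partner? The electronic distortion energy of partner A at B3LYP-D3(BJ)/def2-SVP in the gas phase, 11.0 kcal/mol, is larger than that of partner B, 5.1 kcal/mol. Opposing that cost stands an electronic interaction energy of -15.9 kcal/mol between the two distorted partners at the transition state at B3LYP-D3(BJ)/def2-SVP in the gas phase. The step as a whole comes with a -72.0 kcal/mol reaction energy in electronic energy between the minima at the two ends of the path at ωB97M-V/def2-TZVP//B3LYP-D3(BJ)/def2-SVP in the gas phase.

Which pairing of frontier orbitals has the smaller gap? Partner A has the HOMO of partner A at -5.4 eV at B3LYP-D3(BJ)/def2-SVP and the LUMO of partner A at -1.6 eV at B3LYP-D3(BJ)/def2-SVP. Partner B has the HOMO of partner B at -7.7 eV at B3LYP-D3(BJ)/def2-SVP and the LUMO of partner B at -0.2 eV at B3LYP-D3(BJ)/def2-SVP. The gap from the HOMO of partner A to the LUMO of partner B at B3LYP-D3(BJ)/def2-SVP, 5.2 eV, is smaller than the gap from the HOMO of partner B to the LUMO of partner A at B3LYP-D3(BJ)/def2-SVP, 6.2 eV.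

Which way does charge move between the two molecules? Charges are IAO charges and bond orders are Wiberg bond orders in the IAO basis, at B3LYP-D3(BJ)/def2-SVP. Partner A has given up 0.13 e of charge at the transition state, and partner B has taken up 0.13 e of charge at the transition state.

Now the two forming bonds, one at a time. The optimised structure has C4-C8 at 2.41 Å at the transition state. The forecast of 2.45 Å for C4-C8 came out 0.04 Å too long, which counts as a hit. Its partner bond in the new ring appears as C2-C5 at 2.48 Å. The forecast of 2.25 Å for C2-C5 came out 0.23 Å too short. The guess that C2-C5 would be shorter than C4-C8 at the transition state did not hold. For scale, the same two bonds end as C4-C8 at 1.53 Å at the product end of the path and C2-C5 at 1.55 Å.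

The final question is the look of the transition state. The forming bonds show a C4-C8 bond order of 0.23 at the transition state and a C2-C5 bond order of 0.25. The two forming bonds have made 24% of their change in bond order on average. At the transition state, C2-C5 and C4-C8 are about equally far along, with a synchronicity of 0.97 at the transition state. Along the path the bonds change in one stage. The blind forecast that the transition state would be early holds: this is an early transition state.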